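What changes between the atoms when methoxyketene meets cyclopropene?

Start from the reaction as drawn: `CO[CH:5]=[C:2]=O.C1[CH:3]=[CH:8]1>>CO[C@H:5]1[C:2](=O)[C@@H:3]2C[C@H:8]12`. The step drawn here, read from left to right, is a [2+2] cycloaddition of a ketene with an alkene to a cyclobutanone.

Begin with the groups at the reacting atoms. A methoxy group sits on C5 of the ketene `CO[CH:5]=[C:2]=O`, and C2, next to it, is the carbonyl carbon. The partner `[CH:8]1=[CH:3]C1` is cyclopropene, whose double bond joins C3 and C8. Each of these two carbons bears a single hydrogen and no substituent, and a methylene group links them.

Two bonds are new on the product side. C5-C8 forms between the methoxy-bearing carbon and one alkene carbon, and C2-C3 forms between the carbonyl carbon and the other alkene carbon. In the same step, C5-C2 drops to a single bond, and C3-C8 drops to a single bond.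

The product `CO[C@H:5]1[C:2](=O)[C@@H:3]2C[C@@H:8]21` is one molecule. C5, C2, C3 and C8 make up its cyclobutanone ring, and C3-C8 is also an edge of the three-membered ring that the methylene group completes. The drawing fixes the configuration at C5, C3 and C8.

Everything here is at B3LYP-D3(BJ)/def2-SVP in the gas phase, the geometries and harmonic frequencies too; in this class two molecules become one; each reaction energy is the difference between the separate, relaxed molecules of the two sides: what the product side has, less what the reactant side has. This step's reaction energy: -63.5 kcal/mol in electronic energy, -58.2 kcal/mol with zero-point energy; the correction is +5.3 kcal/mol. Zero-point energy is what vibrations hold even at absolute zero; where two molecules join, part of their translation and rotation turns into new vibrations, which add to the product side's zero-point energy. Leaving the class aside and counting all 22,029 computed steps in which two molecules become one, none larger than 28 non-hydrogen atoms, the median of the corrections is +4.5 kcal/mol and four in five fall between +3.4 kcal/mol and +5.6 kcal/mol; without a class to go by, the estimate is the electronic reaction energy plus 4.5 kcal/mol, give or take 1.1 kcal/mol. That margin comes from the classes counted, most of them cycloadditions, and holds less often outside them. In this class by itself 85 steps are counted: a median correction of +4.1 kcal/mol, with four in five from +3.5 kcal/mol to +5.0 kcal/mol; this step's own correction lies over that range. The reaction energy with zero-point energy of a further step of this class is estimated by its electronic reaction energy plus 4.1 kcal/mol, the margin being 0.9 kcal/mol, that range's farthest reach from its median; the margins told here describe the correction's spread, not the reaction energy's accuracy. For this step the coarser estimate is -59.0 kcal/mol, the computed value -58.2 kcal/mol: 0.8 kcal/mol away, inside the coarser rule's margin of 1.1 kcal/mol. The class's rule, worked likewise: -63.5 kcal/mol plus 4.1 kcal/mol gives -59.4 kcal/mol, 1.2 kcal/mol from the computed -58.2 kcal/mol, outside the class's margin of 0.9 kcal/mol; of the two the rule by the count of molecules lands nearer.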